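`Br/[CH:6]=[CH:2]/[CH:3]=[CH2:4].C1CC1[CH:8]=[O:9]`

Six atoms make up the ring in which the bonds change: C6, C2, C3 and C4 from one molecule, C8 and O9 from the other. The whole reaction is `Br/[CH:6]=[CH:2]/[CH:3]=[CH2:4].C1CC1[CH:8]=[O:9]>>Br[C@@H:6]1[CH:2]=[CH:3][CH2:4][O:9][C@@H:8]1C1CC1`.

The bromine compound is `Br/[CH:6]=[CH:2]/[CH:3]=[CH2:4]`, a straight chain of four carbons with two double bonds, one between C6 and C2 and one between C3 and C4. C6 carries the bromine and one hydrogen. C4 is the bare methylene end of the chain. The bromine and C3 are drawn trans across the double bond at C6.

The other molecule is `C1CC1[CH:8]=[O:9]`, a small aldehyde. Its carbonyl carbon C8 carries one hydrogen and a cyclopropyl group, and its oxygen O9 carries nothing further. None of the bonds of the cyclopropane ring changes in this reaction.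

In one step the two molecules join at both ends of the chain, and their approach is endo. C6-C8 forms, a new carbon-carbon bond between the bromine-bearing carbon and the aldehyde carbon. C4-O9 forms, a new carbon-oxygen bond between the methylene end and the aldehyde oxygen. C8-O9 drops to a single bond. Along the chain, C6-C2 drops to a single bond, C3-C4 drops to a single bond and C2-C3 rises to a double bond.

The product is `Br[C@@H:6]1[CH:2]=[CH:3][CH2:4][O:9][C@@H:8]1C1CC1`, a six-membered ring of five carbons and one oxygen. Going round the ring, the atoms run C6, C2, C3, C4, O9, C8. The one remaining double bond lies between C2 and C3. C4 is now a ring methylene bonded to O9. The bromine stays on C6 and the cyclopropyl group stays on C8, so the two groups stand on neighbouring ring carbons, and C8 is also bonded to O9. The product is drawn with a defined configuration at both C6 and C8.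

As drawn, this reaction is a hetero-Diels-Alder reaction of a diene with a heterodienophile; a card of that class is counted over 33 such reactions that we have computed ourselves, each with a path that joins its two ends; all of them are computed here along the path that takes the endo approach, and pair butadiene or a 1-substituted open-chain diene with an aliphatic aldehyde. A barrier counts from the separated molecules; all energies are electronic, at ωB97M-V/def2-TZVP//B3LYP-D3(BJ)/def2-SVP in the gas phase. The card's median barrier is 26.2 kcal/mol, and eight of ten of its barriers lie between 22.6 kcal/mol and 29.4 kcal/mol. As an estimate for a member left out, the median of the others has a mean absolute error of 2.4 kcal/mol; for 55% of the members it lies within two kcal/mol. For this reaction the estimate, the median of the other members, is 26.1 kcal/mol. Its calculated barrier is 27.1 kcal/mol. That lies inside the span of the card's middle eight tenths. The estimate came out 1.0 kcal/mol too low, a miss smaller than the card's mean error of 2.4 kcal/mol. At the saddle point, for C6-C8 eight of ten of the card's reactions have 1.99 Å to 2.15 Å, the card estimates 2.06 Å, and the calculation gives 2.09 Å; for C4-O9 eight of ten of the card's reactions have 1.87 Å to 2.05 Å, the card estimates 1.98 Å, and the calculation gives 1.95 Å. By how far its bonds have changed, this is a central transition state.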